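Question: for the ring closure between `[CH2:8]=[CH:1]/[CH:4]=[CH:6]/C#N` and `C/[CH:5]=[CH:3]/C#N`, how high is the barrier, how long are the two new bonds at the transition state, and where on the path does that transition state lie?

The forecaster could see the drawn structures, the list of bonds that change, the level of theory and the medium; it could see no energy, no length and no bond order. The structures say this much. Partner A is `[CH2:8]=[CH:1]/[CH:4]=[CH:6]/C#N`, which bears C1, C4, C6 and C8, and partner B is `C/[CH:5]=[CH:3]/C#N`, which bears C3 and C5. C6 carries a cyano group, C8 is a methylene end, C3 carries the other cyano group, and C5 carries a methyl group. C8-C5 forms and C6-C3 forms. The product is a six-membered ring with both cyano groups on neighbouring carbons.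

The forecaster reasoned that a cyano group on each partner makes a mismatched electronic pairing, so that the barrier should be high. It reasoned that joining two molecules into one in the gas phase would add further to a barrier in free energy. For the lengths, the forecaster argued that an advance at the methylene end would leave partial radical or charge character on the two carbons that bear cyano groups, where it should be stabilised. The contact between C8 and C5 was therefore expected to be the tighter of the two, and the contact between C6 and C3 was expected to be the more open one. The forecaster judged that a high barrier with a limited driving force should put the transition state midway along the path.

Now the calculation, beginning with the geometry. At the endo saddle point the reacting atoms form a ring of six atoms, and the optimised structure has C8-C5 measuring 2.10 Å at the transition state. On that distance, the forecast of 2.15 Å for C8-C5 was 0.05 Å too long, which counts as a hit. The other contact appears as C6-C3 measuring 2.39 Å. The forecast of 2.35 Å for C6-C3 was 0.04 Å too short, which counts as a hit.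

The energy needs a convention: the level is PBE0-D3(BJ)/def2-SVP//B3LYP-D3(BJ)/def2-SVP in the gas phase and the energies are given in free energy (low modes after Grimme, 1 atm), unless something else is named; a barrier is counted from the separated molecules. The two molecules meet a barrier in free energy (low modes after Grimme, 1 atm) above the separated molecules at PBE0-D3(BJ)/def2-SVP//B3LYP-D3(BJ)/def2-SVP in the gas phase that comes to 30.6 kcal/mol. For this height, the blind forecast of 32.0 kcal/mol for the barrier in free energy (low modes after Grimme, 1 atm) above the separated molecules at PBE0-D3(BJ)/def2-SVP//B3LYP-D3(BJ)/def2-SVP in the gas phase was 1.4 kcal/mol too high, which counts as a hit.

The remaining question is the place of the saddle point on the path, and it is asked of the bond orders; by bond order is meant the Wiberg bond order in the IAO basis, by charge the IAO charge, at B3LYP-D3(BJ)/def2-SVP. In these terms C8-C5 has made 46% of its change in bond order at the transition state, and C6-C3 has made 29% of its change in bond order. Over the pair, the two forming bonds have made 37% of their change in bond order on average. As to position, the blind forecast that the transition state would be central does not hold: the transition state is early. On the same geometries the more reliable ωB97M-V/def2-TZVP puts this step's barrier 8.0 kcal/mol higher than PBE0-D3(BJ)/def2-SVP does.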